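Three nitrogen atoms in a row form the reacting part of `COC(=O)C[N-:4]/[N+:6](C)=[N:3]/C`: N4 at one end carries a formal negative charge and a methylene group that links it to a methyl ester, the central N6 carries a formal positive charge and a methyl group, and N3 at the other end carries a second methyl group. N6 and N3 are joined by a double bond, N6 and N4 by a single bond. In `CC(=O)[C:1]#[CH:7]` the two reacting atoms are the carbons of a triple bond: C1 carries an acetyl group, bonded through its carbonyl carbon, and C7 is the terminal carbon with one hydrogen atom. The reaction as drawn is `COC(=O)C[N-:4]/[N+:6](C)=[N:3]/C.CC(=O)[C:1]#[CH:7]>>COC(=O)C[N:4]1[N:6](C)[N:3](C)[CH:7]=[C:1]1C(C)=O`. The step drawn here, read from left to right, is a 1,3-dipolar cycloaddition of an azimine to an alkyne.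

Each end of the nitrogen chain bonds to one alkyne carbon. N3, with its methyl group, bonds to the terminal C7, so the new bond N3-C7 forms. N4, with the ester-bearing methylene group, bonds to the acetyl-bearing C1, so the new bond N4-C1 forms. Two bonds form in the same step, and none breaks as drawn. N3-N6 drops to a single bond. C7-C1 is drawn as a triple bond in the alkyne and as a double bond in the product. What is new in `COC(=O)C[N:4]1[C:1](C(C)=O)=[CH:7][N:3](C)[N:6]1C` is a five-membered ring of N4, N6, N3, C7 and C1, drawn with no formal charges. The acetyl group now stands on a ring carbon, and the methylene group with its ester on a ring nitrogen.

Counted from the separated molecules; in this class two molecules meet at the saddle point; all at B3LYP-D3(BJ)/def2-SVP in the gas phase, the geometries and harmonic frequencies too. The energy that vibrations keep at absolute zero, the zero-point energy, differs between starting point and saddle point: that difference is added. In electronic energy 4.2 kcal/mol, with zero-point energy 5.2 kcal/mol: this reaction's correction comes to +1.0 kcal/mol. 338 reactions of the class are counted: their median correction is +1.0 kcal/mol, and four of five run from +0.7 kcal/mol to +1.3 kcal/mol. What to try on a further reaction of the class: add 1.0 kcal/mol, allow a margin of 0.3 kcal/mol; at least four cases in five stayed inside that. For this reaction the sum is 5.2 kcal/mol, the computed barrier 5.2 kcal/mol: a gap of 0.0 kcal/mol, inside the margin.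

How often such an estimate holds was counted on some computed cases of the class; for further cases it may hold less often.

With the geometries unchanged, a better level, ωB97M-V/def2-TZVP, gives this step an electronic barrier of 11.4 kcal/mol.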